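The forecaster could see the drawn molecules and the list of bonds that change, and it could not see any number of the calculation. A chemist handed the same sketch starts from the same place, so the drawing comes first. The step as drawn is `C1COC(/[CH:8]=[S+:1]/[O-:6])O1.C[C:2]#[C:5]Br>>C[C:2]1=[C:5](Br)[C@@H:8](C2OCCO2)[S:1][O:6]1`. As drawn, from left to right, this step is a 1,3-dipolar cycloaddition of a sulfine (a thiocarbonyl oxide) to an alkyne. Partner A is `[O-:6]/[S+:1]=[CH:8]/C1OCCO1`, which bears S1, O6 and C8, and partner B is `C[C:2]#[C:5]Br`, which bears C2 and C5.

Reading the drawing is simple enough. In partner A, C8 carries one hydrogen and a five-membered ring with two oxygens in it, and C8 is double-bonded to S1. S1 carries the formal plus charge and is joined to O6, which carries the formal minus charge. In partner B, C2 carries the methyl group, C5 carries the bromine, and a triple bond joins C2 and C5. Two new bonds form, C8-C5 and O6-C2. The drawn product has a five-membered ring made of C2, C5, C8, S1 and O6, with a double bond between C2 and C5 and what is now a single bond between C8 and S1.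

The forecaster pictured the sulfine as a dipole spanning C8, S1 and O6. It reasoned that bromine would make C5 the more electrophilic end of the triple bond, which is probably a mistake, as nucleophiles usually add to such a bromoalkyne at the alkyl-bearing carbon, here C2. It reasoned that the oxygen end would be less nucleophilic (probably also a mistake, as oxygen is usually the nucleophilic end of a sulfine) and would bond more weakly. On the forecaster's premises, the carbon-carbon bond should therefore be the shorter of the two at the saddle point, and the carbon-oxygen bond should be the longer. The forecaster judged the sulfine to be a comparatively stabilized dipole. It reasoned that a methyl and a bromine would give only a modest orbital match, and that the triple bond would have to bend. The forecaster guessed a barrier from these points alone. The forecaster concluded that the transition state would sit centrally between reactant and product.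

Now for the computed structures, and a synthetic chemist goes to the new bonds straight away. The saddle point is a true one, with a single imaginary frequency of 393i cm-1. The computed path has C8-C5 measuring 1.50 Å at the product end of the path and C8-C5 measuring 2.25 Å at the transition state. The forecast of 2.20 Å for C8-C5 is 0.05 Å shorter than the calculated value and counts as a hit. For the carbon-oxygen bond the path has O6-C2 measuring 1.36 Å at the product end of the path and O6-C2 measuring 2.23 Å at the transition state. The forecast of 2.45 Å for O6-C2 is 0.22 Å longer than the calculated value.

Next comes the question of what the climb costs. Unless something else is named, an energy here is an electronic energy at ωB97M-V/def2-TZVP on geometries from B3LYP-D3(BJ)/def2-SVP in the gas phase, and a barrier is counted from the separated molecules. Split into its parts, the 9.9 kcal/mol of electronic energy to distort partner A, the 13.2 kcal/mol of electronic energy to distort partner B and the electronic interaction energy of -13.2 kcal/mol between them add up to the barrier of 9.9 kcal/mol in electronic energy above the separated molecules at B3LYP-D3(BJ)/def2-SVP in the gas phase. On the orbitals, the gap from the HOMO of partner A to the LUMO of partner B at B3LYP-D3(BJ)/def2-SVP, 7.3 eV, is larger than the gap from the HOMO of partner B to the LUMO of partner A at B3LYP-D3(BJ)/def2-SVP, 4.6 eV. The two levels behind that second gap are the HOMO of partner B at -6.9 eV at B3LYP-D3(BJ)/def2-SVP and the LUMO of partner A at -2.3 eV at B3LYP-D3(BJ)/def2-SVP. The climb that matters for this step comes out as a barrier in electronic energy above the separated molecules at ωB97M-V/def2-TZVP//B3LYP-D3(BJ)/def2-SVP in the gas phase that comes to 20.4 kcal/mol. The blind forecast of 23.0 kcal/mol for the barrier in electronic energy above the separated molecules at ωB97M-V/def2-TZVP//B3LYP-D3(BJ)/def2-SVP in the gas phase lies 2.6 kcal/mol over the calculated value. The balance of the whole step is a -62.4 kcal/mol reaction energy in electronic energy between the separate, relaxed molecules of the two sides at ωB97M-V/def2-TZVP//B3LYP-D3(BJ)/def2-SVP in the gas phase.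

That leaves the question of how far the bonds have come at the saddle point. The bond orders are of Wiberg's kind, in the IAO basis and the charges are IAO charges, at B3LYP-D3(BJ)/def2-SVP. The two new bonds show C8-C5 with a bond order of 0.32 at the transition state and O6-C2 with a bond order of 0.26. Among the bonds already present in the drawing, the structure has C5-C2 with a bond order of 2.42, C8-S1 with a bond order of 1.36 and O6-S1 with a bond order of 1.17. And the atoms at the ends of the new bonds? On O6 the path has a charge of -0.79 e on O6 at the reactant end of the path and a charge of -0.72 e on O6 at the transition state. On C8 it has a charge of -0.42 e on C8 at the reactant end of the path and a charge of -0.31 e on C8 at the transition state. Counted as a share of the whole change, C8-C5 stands at 32% of its change in bond order, and O6-C2 stands at 24% of its change in bond order. The two forming bonds have made 28% of their change in bond order on average. Along the path the bonds change in one stage. As for where the saddle point sits on the path, the blind forecast that the transition state would be central does not hold: the saddle point is early.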